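Exam question: for the step `O=[C:7]1[CH2:2][CH:9]=[C:3](C(F)(F)F)[C@H:1](c2ccccc2)[O:6]1>>O=[C:7]=[O:6].FC(F)(F)/[C:3]([CH:9]=[CH2:2])=[CH:1]/c1ccccc1`, which bonds change, and how high is the barrier?

The reactant is a six-membered ring made of C1, C3, C9, C2, C7 and O6. C7 is the carbonyl carbon: it bears the oxygen outside the ring and is joined to the ring oxygen O6 and to the methylene carbon C2. C1 bears one hydrogen and the phenyl group and is joined to O6 and C3. C3 bears the trifluoromethyl group and is joined by a double bond to C9, which bears one hydrogen and is joined to C2.

The products take this ring apart. Carbon dioxide, `O=[C:7]=[O:6]`, holds C7, O6 and the carbonyl oxygen. The ring therefore has to open at two bonds: C2-C7 and C1-O6 break. These two cuts leave two parts, C7 with O6 and the four-carbon chain C2, C9, C3, C1. No new bond joins atoms that stand apart in the reactant.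

Within the chain, C2-C9 rises to a double bond, C3-C1 rises to a double bond, and C9-C3 drops to a single bond. The other part gains a second double bond to carbon, as O6-C7 rises to a double bond. Every bond of the ring changes in this step. The chain leaves as the diene `[CH2:2]=[CH:9]/[C:3](=[CH:1]\c1ccccc1)C(F)(F)F`: C2 is its methylene end, C9 bears one hydrogen, C3 keeps the trifluoromethyl group, and C1 keeps its hydrogen and the phenyl group. C1 is a stereocentre in the reactant and a doubly bonded carbon in the diene.

Each number in a solvent rests on single points at the gas-phase geometries, in electronic energy at B3LYP-D3(BJ)/def2-SVP, and is set against the gas phase; the barrier is counted from the minimum at the reactant end of the path; up to 0.5 kcal/mol counts as about the same. For this step the calculation gives a barrier of 39.0 kcal/mol in the gas phase. For acetonitrile, the conductor-like model lowers the barrier by 1.9 kcal/mol; SMD lowers it by 1.2 kcal/mol. For toluene, the conductor-like model lowers the barrier by 0.9 kcal/mol; SMD lowers it by 0.4 kcal/mol: the second counts as about the same as in the gas phase. Acetonitrile leaves the barrier 1.0 kcal/mol below where toluene leaves it, both in the conductor-like model. The charges are IAO charges. The labelled atoms are C1, C2, C3, C7, C9 and O6, the ring atoms as drawn: C2-C7 and C1-O6 break, C2-C9, C3-C1 and O6-C7 rise to double bonds, and C9-C3 drops to a single bond. Signs aside, the labelled atoms bear about as much charge at the transition state as at the reactant end of the path. Take 100 steps computed alike whose labelled atoms bear about as much charge, signs aside, at the transition state: acetonitrile in the conductor-like model lowers the barrier in 46 of them, leaves it about the same in 36 and raises it in 18; this step is among the 46 with the lower barrier; in SMD acetonitrile lowers this step's barrier. This step's gas-phase barrier is better taken from ωB97M-V/def2-TZVP, which on the same geometries gives 46.3 kcal/mol.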